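Which bonds have to be made and broken in `CC(=O)[N-:5]/[N+:8](C)=[N:4]/C(F)F.Cl[C:9]#[CH:1]>>CC(=O)[N:5]1[N:8](C)[N:4](C(F)F)[CH:1]=[C:9]1Cl`?

The step drawn here, read from left to right, is a 1,3-dipolar cycloaddition of an azimine to an alkyne.

Two bonds form: N4-C1 and N5-C9. No bond breaks. To see where these bonds land, look at the two molecules in turn. The left-hand molecule is an open chain of three nitrogens. N5, at one end, carries the acetyl group and a formal negative charge. N8, in the middle, carries a methyl group and a formal positive charge. N4, at the other end, carries the difluoromethyl group and is joined to N8 by a double bond. The partner is chloroethyne, a two-carbon alkyne in which C9 bears the chlorine, C1 bears the hydrogen, and a triple bond joins the two carbons. In the product, N4-N8 drops to a single bond and C1-C9 is drawn as a double bond. The drawn product carries neither formal charge, and its five-membered ring runs N5, N8, N4, C1, C9.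

A barrier is counted from the separated molecules; barriers are told in electronic energy, at B3LYP-D3(BJ)/def2-SVP; nothing was optimised in a solvent model: the gas-phase geometries are kept, and the energy in such a model is computed on them as they are. This step's barrier is 8.7 kcal/mol in the gas phase and 9.7 kcal/mol in a conductor-like polarizable continuum model of toluene, a shift of +1.0 kcal/mol with the change of medium. Across the 406 steps counted in this class, the shift of the barrier has +2.0 kcal/mol as its median and +0.8 kcal/mol to +3.3 kcal/mol as the span of eight in ten; this step belongs to those counted and lies within that span. With a further step of the class in view, the barrier in the conductor-like model of toluene is estimated as the one in the gas phase plus 2.0 kcal/mol, in most cases within 1.3 kcal/mol (so far does the span reach from its median); the margin speaks of the shift alone and leaves open whether the continuum model is right; at 1.3 kcal/mol the margin is over half of the median's 2.0 kcal/mol: the rule says which way the barrier shifts rather than how far. Worked through for this step, 8.7 kcal/mol plus 2.0 kcal/mol equals 10.7 kcal/mol; the barrier computed in the conductor-like model of toluene is 9.7 kcal/mol, a distance of 1.0 kcal/mol, inside the margin; with nothing added the gap would be the same, 1.0 kcal/mol.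

How often such an estimate holds was counted on some computed cases of the class; for further cases it may hold less often.

On the same geometries the more reliable ωB97M-V/def2-TZVP gives this step a gas-phase barrier of 16.0 kcal/mol.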